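As drawn in `Fc1cccc([N+:9]([CH-:2][CH:5]=[CH2:3])=[CH2:8])c1>>Fc1cccc([N:9]2[CH:2]=[CH:5][CH2:3][CH2:8]2)c1`, nitrogen N9 bears three carbon substituents: an aryl ring with a fluorine meta to N9, the methylene carbon C8, joined to N9 by a double bond, and the carbon C2, joined to N9 by a single bond and bearing one hydrogen. N9 carries a formal positive charge and C2 a formal negative charge. On C2 sits a vinyl group, whose inner carbon C5 bears one hydrogen and whose terminal methylene carbon is C3. C8, N9, C2, C5 and C3 make up an open chain of five atoms, with a methylene carbon at each end and the aryl ring as the only group other than hydrogen along it. In the reaction the two chain ends join, and the C8-C3 bond forms. In the same step C5-C3 drops to a single bond, C2-C5 rises to a double bond and N9-C8 drops to a single bond. The product holds a new ring of five atoms and has no formal charges. C8 and C3 now each bear two hydrogens and are bonded to each other, N9 is a neutral nitrogen with three single bonds, and C2 bears one hydrogen on the new double bond. For this reaction's class there is a card (the numbers of one class's reactions, counted together), made from 35 reactions that we computed ourselves; as drawn, each is a 1,5-electrocyclisation of a C-vinyl azomethine ylide; all of them start from an azomethine ylide with a CH2 end, a vinyl group as the only group on its other carbon and a carbon group other than methyl on nitrogen. Electronic energies throughout, at ωB97M-V/def2-TZVP//B3LYP-D3(BJ)/def2-SVP in the gas phase; barriers are measured from the minimum at the reactant end of the path. On the card the middle eight tenths of the barriers run from 7.6 kcal/mol to 9.4 kcal/mol, around a median of 8.1 kcal/mol. Estimating each member by the median of all the others gives a mean absolute error of 0.8 kcal/mol, and 89% of the members come out within two kcal/mol. For this reaction, left out of the count, the card says 8.1 kcal/mol. For this reaction the calculation gives a barrier of 7.9 kcal/mol. Among the card's barriers this one lies inside the span that holds eight of ten. Estimate and calculation lie 0.2 kcal/mol apart, the estimate too high; on the mean the card errs by 0.8 kcal/mol, so this miss is the smaller. At the saddle point, the card has C8-C3 between 2.46 Å and 2.52 Å in eight of ten reactions and estimates 2.49 Å; calculated: 2.49 Å.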